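Start with what sits around the reacting atoms in this step: `C/[N:2]=[C:7](\C)[O:6][C:5](=O)c1cccc(Cl)c1>>C[N:2]([C:7](C)=[O:6])[C:5](=O)c1cccc(Cl)c1`. The step drawn here, read from left to right, is a Mumm rearrangement. What do you see on the left? The reacting atoms N2, C7, O6 and C5 form an open chain as drawn. N2 carries a methyl group and is joined to C7 by a double bond. C7 bears a second methyl group and is singly bonded to O6. O6 links C7 to C5, a carbonyl carbon. C5 also carries a phenyl ring with a chlorine in the meta position. And on the right? N2 is now the centre of an imide, carrying the methyl group, an acetyl group made up of C7 and O6, and the aroyl group around C5. The product is an isomer of the reactant: one molecule goes in and one comes out. Which bonds change? N2-C5 forms, and O6-C5 breaks. C7-O6 rises to a double bond, and C7-N2 drops to a single bond. What happens to C5, then? It passes from O6 to N2. The zero of every barrier is the reactant at its lowest located minimum; a solvent model enters by single points alone, on the geometries optimised in the gas phase; the level is B3LYP-D3(BJ)/def2-SVP throughout, and the kind of energy is electronic. For this step a barrier of 18.7 kcal/mol in a conductor-like polarizable continuum model of acetonitrile stands beside one of 18.2 kcal/mol in the SMD (solvation model based on density) continuum model of acetonitrile: the change of model shifts the barrier by -0.5 kcal/mol. Across the 155 steps counted in this class, this change of model moves the barrier by -0.5 kcal/mol in the median; -0.8 kcal/mol to -0.3 kcal/mol covers eight of ten steps; this step is one of the counted; it lies within that span. For a further step that belongs to this class, to get the barrier in the SMD model of acetonitrile, take 0.5 kcal/mol off the one in the conductor-like model of acetonitrile, plus or minus 0.3 kcal/mol, the span's greatest distance from the median; such a margin leaves each model's own error aside; more than half of the median shift is margin here (0.3 kcal/mol of 0.5 kcal/mol): the direction carries to a further step, the size much less so. Put to this step, the rule gives 18.7 kcal/mol less 0.5 kcal/mol, or 18.2 kcal/mol: to the tenth the barrier computed in the SMD model of acetonitrile; with nothing taken off the gap would be 0.5 kcal/mol.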